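Look at the open chain `C/[C:7](O)=[C:3](N)\[CH:6]=[CH:8]\C` and at what hangs on its reacting atoms. C7 carries a methyl group and a hydroxyl group. C3, its neighbour, carries an amino group. C6 has only a hydrogen, and C8 at the other end bears a methyl group and a hydrogen. The four carbons run in a row, with a double bond at each end of the row and a single bond in the middle.

What has to happen to reach `C[C:7]1(O)[C:3](N)=[CH:6][CH:8]1C`? C7-C8 forms, and a ring of four atoms closes. C7-C3 drops to a single bond, C3-C6 rises to a double bond, and C6-C8 drops to a single bond. In the product C7 has four single bonds, to its methyl group, its hydroxyl group, C3 and C8.

What would you expect from the drawings alone? The forecaster reasoned that the small ring and the loss of conjugation of the hydroxyl group should place the product well above the reactant. From this it expected the transition state to come late, with the ring largely made. The forecaster thought the barrier should be high, made up of the closure's own cost and a good part of the uphill reaction energy. It also expected the groups at the two ends to add a little as they twist past each other. The forecaster pictured a single passage, in which the new bond and the shift of the double bond would go together.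

Now walk along the path with me. A word on conventions before any energy: the level is B3LYP-D3(BJ)/def2-SVP in the gas phase and the energies are given in electronic energy, unless something else is named; a barrier is counted from the minimum at the reactant end of the path. And for the bonds, bond orders are Wiberg bond orders in the IAO basis.

Keep your eye on the two chain ends, C7 and C8. How close are they in the opening part of the stretch? The calculation finds that at 26% of the stretch of the path in which the bonds change the electronic energy at B3LYP-D3(BJ)/def2-SVP in the gas phase is 26.7 kcal/mol above the minimum at the reactant end of the path, with C7-C8 at 2.52 Å (bond order 0.18).

Where is the top? The calculation places it as follows: the transition state comes at 57% of the stretch of the path in which the bonds change. On the position, the blind forecast that the transition state would be late does not hold: judged by how far the bond changes have come, the transition state is central.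

How high is that top? The calculation gives a barrier of 35.7 kcal/mol in electronic energy above the minimum at the reactant end of the path at B3LYP-D3(BJ)/def2-SVP in the gas phase. Beside it stands a barrier of 36.7 kcal/mol in electronic energy above the minimum at the reactant end of the path at ωB97M-V/def2-TZVP//B3LYP-D3(BJ)/def2-SVP in the gas phase. On the height, the blind forecast of 42.0 kcal/mol for the barrier in electronic energy above the minimum at the reactant end of the path at B3LYP-D3(BJ)/def2-SVP in the gas phase came out 6.3 kcal/mol too high.

Now go over the top and look at the ring at the product end of the stretch. What is the distance between the two ends there? According to the calculation, at 99% of the stretch of the path in which the bonds change the electronic energy at B3LYP-D3(BJ)/def2-SVP in the gas phase is 18.4 kcal/mol above the minimum at the reactant end of the path, with C7-C8 at 1.69 Å (bond order 0.88).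

One question is left: how do the four bond changes share the path? On that, the blind forecast that the path would run in one stage holds: along the path the bonds change in one stage.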